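`CC(=O)N(C)[c:3]1nc[cH:5][n:6][n:2]1.c1csc([C:4]#[CH:9])c1`

Bonds to make: C3-C4 and C5-C9. Bonds to break: C3-N2 and N6-C5. The step as drawn: `CC(=O)N(C)[c:3]1nc[cH:5][n:6][n:2]1.c1csc([C:4]#[CH:9])c1>>CC(=O)N(C)[c:3]1nc[cH:5][cH:9][c:4]1-c1cccs1.[N:6]#[N:2]`. Partner A is `CC(=O)N(C)[c:3]1nc[cH:5][n:6][n:2]1`, which bears N2, C3, C5 and N6, and partner B is `[CH:9]#[C:4]c1cccs1`, which bears C4 and C9.

Reading the structures: the ring of partner A has six atoms, three of them nitrogen. N2 and N6 are bonded to each other and stand between C3 and C5. C3 carries an amide nitrogen, which bears a methyl and an acetyl group, and C5 carries a hydrogen. In partner B, C4 carries the thiophene ring and C9 a hydrogen. In the product, C3 and C4 are neighbours, so the amide and thiophene groups stand on adjacent ring carbons. N2 and N6 leave as dinitrogen. The step drawn here, read from left to right, is a Diels-Alder reaction of a triazine or pyridazine with an alkyne in which dinitrogen leaves in the same kinetic step. From the saddle point the path followed at this level leads down to the aromatic ring and dinitrogen and passes the bicyclic adduct's geometry without stopping at a minimum.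

Open questions for myself. Do C3-C4 and C5-C9 form in step, or does one come first? Where do C3-N2 and N6-C5 sit on the path relative to those two? Which partner gives electrons, and what does each pay to bend into shape?

Start with the geometry. The saddle point has C3-C4 at 2.76 Å and C5-C9 at 1.85 Å and C3-N2 at 1.37 Å and N6-C5 at 1.40 Å at the transition state. The bond orders are of Wiberg's kind, in the IAO basis and the charges are IAO charges, at B3LYP-D3(BJ)/def2-SVP. How far has each new bond come? The bond order of C3-C4 at the transition state, 0.12, is smaller than that of C5-C9, 0.55. Put as progress, C5-C9 has made 38% of its change in bond order at the transition state, and C3-C4 has made 9% of its change in bond order. Now the whole set of bonds: the four forming and breaking bonds have made 19% of their change in bond order on average, and this is an early transition state.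

Next, the sequence along the path. Here along the path C5-C9 changes before C3-C4, and along the path N6-C5 and C3-N2 change together. For the overall shape, the path runs in two stages through a single transition state, with no minimum between them.

Which way do the electrons go? On the orbitals, the gap from the HOMO of partner B to the LUMO of partner A at B3LYP-D3(BJ)/def2-SVP, 4.0 eV, is smaller than the gap from the HOMO of partner A to the LUMO of partner B at B3LYP-D3(BJ)/def2-SVP, 5.3 eV. In the charges, partner B has given up 0.05 e of charge at the transition state, and partner A has taken up 0.05 e of charge at the transition state.

Now the energies. Energies are given in electronic energy at ωB97M-V/def2-TZVP//B3LYP-D3(BJ)/def2-SVP in the gas phase and a barrier is counted from the complex of the two partners, unless something else is named. What does the bending cost, and what pays it back? The 19.0 kcal/mol of electronic energy to distort partner A, the 11.3 kcal/mol of electronic energy to distort partner B and the electronic interaction energy of -16.0 kcal/mol between them add up to the barrier of 14.3 kcal/mol in electronic energy above the separated molecules at B3LYP-D3(BJ)/def2-SVP in the gas phase.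

How high is the step from the complex? The calculation puts it at a barrier of 32.6 kcal/mol above the complex of the two partners, in electronic energy at ωB97M-V/def2-TZVP//B3LYP-D3(BJ)/def2-SVP in the gas phase. And where does the step end? It closes with a reaction energy that comes to -92.3 kcal/mol between the minima at the two ends of the path, in electronic energy at ωB97M-V/def2-TZVP//B3LYP-D3(BJ)/def2-SVP in the gas phase.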